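`Clc1cccc(-c2ccc([C:4]3=[CH:1][C:9](=[O:2])[C:10](=[O:3])[O:6]3)cc2)c1`

Start with the bonds: what becomes of O6-C10 and C10-C9 across `Clc1cccc(-c2ccc([C:4]3=[CH:1][C:9](=[O:2])[C:10](=[O:3])[O:6]3)cc2)c1>>Clc1cccc(-c2ccc([C:4]([CH:1]=[C:9]=[O:2])=[O:6])cc2)c1.[C-:10]#[O+:3]`? Both break, and no bond forms between atoms that were apart. C10 leaves the ring with O3 as its sole partner, and C10-O3 rises to a triple bond. That fragment is carbon monoxide, `[C-]#[O+]`.

Now read the reactant, `[O:2]=[C:9]1[CH:1]=[C:4](c2ccc(-c3cccc(Cl)c3)cc2)[O:6][C:10]1=[O:3]`, atom by atom. Its ring has five members: C4, C1, C9, C10 and O6, and O6 closes back onto C4. C4 carries the aryl group, a phenyl ring with a chlorophenyl ring at its para position. C1 carries the one hydrogen of the ring. C9 and C10 are neighbouring carbonyl carbons, with O2 on C9 and O3 on C10. C1-C4 is the carbon-carbon double bond of the ring.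

What has to happen to the atoms that remain? Take away C10 and you have an open chain with two loose ends: O6 has lost one of its two bonds, and C9 has lost one of its four. Each loose end is repaired within the chain. O6-C4 rises to a double bond, so C4 becomes a ketone carbon. C1-C4 drops to a single bond. C9-C1 rises to a double bond, so C9 now bears two double bonds, one to C1 and one to O2. Count the bonds at C4, C1 and C9: each has four on both sides of the arrow. The result is the ketene `O=C=CC(=O)c1ccc(-c2cccc(Cl)c2)cc1`, with the aryl ketone at one end of the chain and the ketene carbonyl at the other. One ring has opened, one molecule has become two, and the aryl group keeps every bond it had.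

How high is the saddle point between these structures?

Each number in a solvent rests on single points at the gas-phase geometries, in electronic energy at B3LYP-D3(BJ)/def2-SVP, and is set against the gas phase; the barrier is counted from the minimum at the reactant end of the path; up to 0.5 kcal/mol counts as about the same.

The calculation finds a barrier of 28.6 kcal/mol in the gas phase.

With the conductor-like model, acetonitrile raises the barrier by 3.5 kcal/mol; toluene raises it by 1.9 kcal/mol.

With SMD, acetonitrile raises the barrier by 4.7 kcal/mol; toluene raises it by 3.0 kcal/mol.

Between the conductor-like model and SMD the barrier differs most for acetonitrile: by 1.2 kcal/mol, SMD's being the higher.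

By charge is meant the IAO charge.

The labelled atoms are C4, C1, C9, C10 and O6 of the ring as drawn, with the carbonyl oxygens O2 and O3, and the bonds that change at them are O6-C10, C10-C9, O6-C4, C10-O3, C9-C1, C1-C4 and O2-C9.

The labelled atoms bear about as much charge, whatever its sign, at the transition state as at the reactant end of the path.

In every 100 steps computed alike whose labelled atoms bear about as much charge, signs aside, at the transition state, acetonitrile in the conductor-like model lowers the barrier in 46, raises it in 18 and leaves it about the same in 36: this step belongs to the 18 with the higher barrier; in SMD acetonitrile raises this step's barrier.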